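Groups first, as drawn in `C/[N:4]=[C:6](\C)[CH:9]=[C:3]=O>>C[N:4]1[C:3](=O)[CH:9]=[C:6]1C`: a methyl group sits on N4, a second methyl group sits on C6, C9 carries one hydrogen, and C3 carries the oxygen. A class means here the same pattern of bonds that form, break or change their order, between the same elements; its members are steps of two public data sets, computed anew. The reactant is one open chain with no ring in it. Start at the methyl group on nitrogen: N4 is double-bonded to C6, C6 is single-bonded to C9, C9 is double-bonded to C3, and C3 is double-bonded to oxygen. One end of the chain is an imine, the other end a ketene, and the C6-C9 single bond joins them. C3 is the ketene carbon that bears the oxygen, with two double bonds and no single bond. N4 and C3 stand at the two ends of the stretch N4, C6, C9, C3, and they share no bond in the reactant. One molecule gives one molecule: nothing is added, nothing leaves, and no hydrogen changes its atom. N4-C3 forms, a new bond that closes the chain on itself. C9-C3 drops to a single bond. C6-C9 rises to a double bond. C6-N4 drops to a single bond. At the saddle point the reacting atoms form a ring of four atoms: N4, C3, C9 and C6. The product holds a four-membered ring of one nitrogen and three carbons, and it is a cyclic amide. N4 now bears three single bonds, to its methyl group, to C3 and to C6. C3 now bears the carbonyl oxygen, N4 and C9. C6 bears its methyl group, N4 and the ring double bond.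

The geometries come from B3LYP-D3(BJ)/def2-SVP; the barriers, electronic energies in the gas phase, count from the minimum at the reactant end of the path. From M06-2X/def2-TZVP to ωB97M-V/def2-TZVP this step's barrier goes from 16.8 kcal/mol to 15.1 kcal/mol: by -1.7 kcal/mol. The class's own record, 261 steps computed alike: a median move of -1.6 kcal/mol, eight of ten from -2.2 kcal/mol to -1.2 kcal/mol: this step lies inside that span. The barrier at M06-2X/def2-TZVP with the class's median added came within 0.6 kcal/mol of the barrier at ωB97M-V/def2-TZVP in eight of ten or more of these steps: allow for as much on a next step of the class. This step's own sum, 15.2 kcal/mol, misses its barrier at ωB97M-V/def2-TZVP by 0.1 kcal/mol: within the allowance; with nothing added the two barriers lie 1.7 kcal/mol apart; this step is one of the 261 steps counted.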